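How do I follow this ring closure along its path, starting from the drawn structures?

Begin at the reactant end of the path, where every atom is bonded as drawn on the left of this arrow: `CC(=O)c1c[c:8]([N:4]=[N+:6]=[N-:3])[n:9]cn1>>CC(=O)c1c[c:8]2[n:4][n:6][n:3][n:9]2cn1`. The step drawn here, read from left to right, is an azide-tetrazole ring closure.

Take the left side atom by atom. The six-membered ring holds two nitrogens, and one of its carbons carries the acetyl group. C8 is another ring carbon, and it bears the azide chain. In that chain N4 is bonded to C8, N6 stands in the middle with a formal positive charge, and N3 is the terminal atom with a formal negative charge. N9 is the ring nitrogen bonded directly to C8, and on this side it has no bond to N3.

Now read the right side in the same way. N3 is bonded to N9, and the chain has become part of a second ring. That ring has five atoms: C8, N4, N6, N3 and N9. It shares the C8-N9 edge with the six-membered ring. The drawing carries no formal charges on this side. The acetyl group stands where it stood. N9-N3 is the bond that forms, and the drawing shows no bond that breaks.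

The structures leave several things open about that one new bond, and each gets its question on the way. To follow it we need a common yardstick. The level is B3LYP-D3(BJ)/def2-SVP in the gas phase and the energies are given in electronic energy, unless something else is named; a barrier is counted from the minimum at the reactant end of the path. The bond orders are of Wiberg's kind, in the IAO basis and the charges are IAO charges. Along the path the bonds change in one stage.

Now keep your eye on N3 and N9, the two atoms that the drawing joins: at 25% of the stretch of the path in which the bonds change the electronic energy at B3LYP-D3(BJ)/def2-SVP in the gas phase is 19.4 kcal/mol above the minimum at the reactant end of the path, with N9-N3 at 2.21 Å (bond order 0.22).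

Where does the transition state lie on this stretch? The transition state lies at 50% of the stretch of the path in which the bonds change.

How high does it stand above the reactant? The climb comes out as a 21.7 kcal/mol barrier in electronic energy above the minimum at the reactant end of the path at B3LYP-D3(BJ)/def2-SVP in the gas phase. Beside it stands a 21.3 kcal/mol barrier in electronic energy above the minimum at the reactant end of the path at ωB97M-V/def2-TZVP//B3LYP-D3(BJ)/def2-SVP in the gas phase.

How far has the bond change come at that saddle point? Judged by how far the bond change has come at the transition state, 39% (under 40% early, over 60% late), the transition state is early; the per cent of the stretch says where it lies on the way, which is another measure.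

At which point of the stretch does N9-N3 reach the middle of its change? N9-N3 reaches half of its change at 60% of the stretch of the path in which the bonds change.

Turn once more to N3 and N9: at 97% of the stretch of the path in which the bonds change the electronic energy at B3LYP-D3(BJ)/def2-SVP in the gas phase is 8.7 kcal/mol above the minimum at the reactant end of the path, with N9-N3 at 1.44 Å (bond order 1.09).

At 97% of that stretch the path is not yet at its end: the energy there lies 4.4 kcal/mol above the minimum at the product end of the path. The calculation gives a 4.3 kcal/mol reaction energy in electronic energy between the minima at the two ends of the path at B3LYP-D3(BJ)/def2-SVP in the gas phase.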